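Of the bonds that have to be made and broken, the reaction `C[C:7](=[CH2:8])[CH2:6][S@:2](C)=[N:4]C(=O)c1c(F)c(F)c(F)c(F)c1F>>C[C:7]([CH2:8][N:4](C(=O)c1c(F)c(F)c(F)c(F)c1F)[S:2]C)=[CH2:6]` holds one of each: C8-N4 forms and C6-S2 breaks. As drawn, from left to right, this step is a [2,3] rearrangement of an allyl sulfilimine to an N-allyl sulfenamide. The reactant has a sulfur centre, S2, with a drawn configuration and three substituents: a methyl group, the methylene carbon C6 and the nitrogen N4, to which it is drawn with a double bond. C6 is joined by a single bond to C7, and C7 carries a methyl group and a double bond to the terminal methylene carbon C8. N4 bears a pentafluorobenzoyl group: its carbonyl carbon is bonded to N4 and to a six-membered carbon ring with a fluorine atom on each of the five free ring positions. The five atoms C8, C7, C6, S2 and N4 form an open chain, and its two ends, C8 and N4, are the atoms that become bonded. Along that chain, C7-C6 rises to a double bond and C8-C7 drops to a single bond, while the sulfur-nitrogen bond is drawn double in the reactant and single in the product. In the product, N4 bears three single bonds, to the carbonyl carbon, to S2 and to C8; S2 is a divalent sulfur with no drawn configuration; and C6 is the terminal methylene carbon of the new double bond. Both barriers are electronic energies in the gas phase, counted from the reactant at its lowest located minimum, on geometries from B3LYP-D3(BJ)/def2-SVP. The barrier of this step: 13.0 kcal/mol at B3LYP-D3(BJ)/def2-SVP; 18.4 kcal/mol at B3LYP-D3(BJ)/def2-TZVP; the move, +5.4 kcal/mol. In its class the 70 steps computed alike have a median move of +3.6 kcal/mol; eight of ten of those steps lie between +2.7 kcal/mol and +4.5 kcal/mol: this step lies over the upper end of that span. The class's median added to the barrier at B3LYP-D3(BJ)/def2-SVP estimates the barrier at B3LYP-D3(BJ)/def2-TZVP for a next step computed alike, 0.9 kcal/mol being the allowance: in eight of ten cases or more a counted step stayed within the allowance. If nothing is added, this step's barrier at B3LYP-D3(BJ)/def2-SVP is 5.4 kcal/mol off the one at B3LYP-D3(BJ)/def2-TZVP; adding the median gives 16.6 kcal/mol and leaves 1.8 kcal/mol: outside the allowance. This step is itself among the 70 steps counted. With the geometries unchanged, a better level, ωB97M-V/def2-TZVP, gives this step a barrier of 25.7 kcal/mol.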